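Bonds to make in `C[C:7]#[N+:4][CH2-:8].C[C:6]#[C:2]c1ccccc1Cl>>C[C:7]1=[N:4][CH2:8][C:2](c2ccccc2Cl)=[C:6]1C`: C7-C6 and C8-C2. The step drawn here, read from left to right, is a 1,3-dipolar cycloaddition of a nitrile ylide to an alkyne. Bonds to break: none as drawn; C6-C2 is a triple bond in the alkyne and a double bond in the product. Now the partners. The ylide is a three-atom chain, C7, N4, C8. C7 carries a methyl group and a triple bond to N4, and N4 bears the formal plus charge. C8 is a methylene end with the formal minus charge. In the alkyne, C6 carries a methyl group, while C2 carries a phenyl ring with chlorine on the ring carbon next to the one attached to C2. New in the product is a five-membered ring of C7, N4, C8, C2 and C6; the formal charges are gone, C7 bears a double bond to N4, and C8 is a ring methylene. Geometries from B3LYP-D3(BJ)/def2-SVP; on them electronic energies in the gas phase, barriers from the separated molecules. Between B3LYP/def2-SVP and B3LYP-D3(BJ)/def2-SVP this step's barrier moves by -8.1 kcal/mol: from 12.5 kcal/mol to 4.4 kcal/mol. Among the 143 steps of its class computed alike the median move is -6.3 kcal/mol; between -9.1 kcal/mol and -5.2 kcal/mol lie eight of ten: this step lies inside that span. A next step of this class computed alike: its barrier at B3LYP/def2-SVP plus the class's median, give or take 2.8 kcal/mol, is what to expect at B3LYP-D3(BJ)/def2-SVP: it held in eight of ten or more of these steps. This step's own barriers, 12.5 kcal/mol at B3LYP/def2-SVP and 4.4 kcal/mol at B3LYP-D3(BJ)/def2-SVP, differ by 8.1 kcal/mol; adding the median gives 6.2 kcal/mol and leaves 1.8 kcal/mol: within the allowance. The 143 steps counted include this step.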